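Start with what you can read off the drawing: `CC(C)C/[C:2](=[N:5]\C)[CH:6]=[C:9](C)[CH3:4]>>CC(C)C/[C:2]([NH:5]C)=[CH:6]/[C:9](C)=[CH2:4]`. C2 carries an isobutyl group and a double bond to N5, and N5 carries a methyl group. What else sits on C2? C6, a carbon with one hydrogen and a double bond to C9. C9 in turn bears two methyl groups. Mark one of them: its carbon is C4, and one of its three hydrogens is H4. How many atoms lie in the chain from C4 to N5? Count C4, C9, C6, C2, N5: five atoms. Neither molecule holds a ring or a formal charge as drawn. As drawn, from left to right, this step is a [1,5] sigmatropic shift of hydrogen from a methyl group, cis to the imine carbon and facing the lone pair of nitrogen, to the nitrogen of a 1-azadiene, giving a dienamine. Where does H4 go? To N5, at the other end of that chain. Which bonds must change? H4-C4 breaks and H4-N5 forms. Now take the four bonds of the chain. C4-C9, drawn single, rises to a double bond; C9-C6, drawn double, drops to a single bond; C6-C2, drawn single, rises to a double bond; C2-N5, drawn double, drops to a single bond. What is new in the product? N5 bears the former H4 beside its methyl group, and C4 is a methylene end with two hydrogens. The two barriers told here count from the reactant at its lowest located minimum; in this class one molecule passes through the saddle point; all at B3LYP-D3(BJ)/def2-SVP, geometries and harmonic frequencies too, as an ideal gas at 298.15 K and 1 atm. From electronic to Gibbs free energy a barrier adds three changes: zero-point energy, thermal enthalpy, and entropy times minus the temperature. This step's barrier is 23.8 kcal/mol in electronic energy and 22.7 kcal/mol in free energy: a correction of -1.1 kcal/mol. A median correction of -1.8 kcal/mol comes from 193 counted steps of the class; the range -2.2 kcal/mol to -1.2 kcal/mol covers four of five; the step told here lies over that range. On a further step of the class take 1.8 kcal/mol off the electronic barrier and keep a margin of 0.6 kcal/mol: that held in at least four of five counted steps. Checked on this step itself: 22.0 kcal/mol from the rule, 22.7 kcal/mol from the calculation, a distance of 0.7 kcal/mol, outside the margin.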